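Bonds to make and break, read off `C[C:2](N)([CH:4]=[CH2:6])[NH2:9]>>C[C:2]1(N)[CH2:6][CH:4]1[NH2:9]`: C2-C6 and N9-C4 to make, C2-N9 to break. In this step a carbon-carbon bond forms, a carbon-nitrogen bond forms, a carbon-nitrogen bond breaks and a carbon-carbon double bond becomes a single bond; the steps of its class, steps that start from one molecule, taken from two public data sets and computed anew, all share this pattern of bonds between the same elements. The sorting looks at the changing bonds and at which of them share an atom, at nothing beyond in the molecule; the members hold up to 10 non-hydrogen atoms.

Notes to self on the drawing. The reactant is a single open-chain molecule with six non-hydrogen atoms, four carbons and two nitrogens, and no formal charge anywhere. The product has the same atoms, which makes the two isomers. The centre of the reactant is C2, a saturated carbon with four groups on it: a methyl group, an unlabelled amino group, the amino group whose nitrogen is N9, and a vinyl group. Both nitrogens therefore start out on the same carbon, each with two hydrogens. The vinyl group is attached through C4, which holds one hydrogen, and its far end is the methylene carbon C6. C4-C6 drops to a single bond. At the saddle point the reacting atoms form a ring of four atoms. New in the product is a three-membered carbon ring made of C2, C4 and C6. In that ring C2 bears the methyl group and the unlabelled amino group, C4 bears one hydrogen and N9 as its amino group, and C6 is a ring methylene.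

On geometries from B3LYP-D3(BJ)/def2-SVP throughout: electronic energies in the gas phase, with barriers from the minimum at the reactant end of the path. The barrier of this step: 71.1 kcal/mol at B3LYP-D3(BJ)/def2-SVP; 75.4 kcal/mol at ωB97M-V/def2-TZVP; the move, +4.3 kcal/mol. The 182 steps of its class computed alike show -1.7 kcal/mol in the median for that change, eight of ten between -3.8 kcal/mol and +2.4 kcal/mol: this step lies over the upper end of that span. The class's median move, -1.7 kcal/mol, is smaller than the allowance, so it is the allowance that counts; for a next step computed alike expect the barrier at ωB97M-V/def2-TZVP within 4.1 kcal/mol of its barrier at B3LYP-D3(BJ)/def2-SVP plus the class's median: of the steps counted, eight of ten or more bear that out. For this step the sum of 71.1 kcal/mol and the median is 69.4 kcal/mol; the barrier at ωB97M-V/def2-TZVP is 75.4 kcal/mol, 6.0 kcal/mol away, outside the allowance; without the median the distance is 4.3 kcal/mol; here the barrier at B3LYP-D3(BJ)/def2-SVP taken as it is lies nearer than the sum. This step belongs to the 182 steps counted.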